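What can be read off the drawing before anything is computed? The first reaction, `C=C/[CH:7]=[N+:8](\C)[CH2-:3].C/[CH:5]=[CH:4]\OC(F)(F)F>>C=C[C@H:7]1[N:8](C)[CH2:3][C@@H:4](OC(F)(F)F)[C@H:5]1C`, joins the dipole `C=C/[CH:7]=[N+:8](/[CH2-:3])C` to the alkene `C/[CH:5]=[CH:4]\OC(F)(F)F`. C3-C4 forms, C7-C5 forms, and a ring of five atoms closes. The second reaction, `C=C/[CH:7]=[N+:8](\C)[CH2-:3].C/[CH:5]=[CH:4]\CC#N>>C=C[C@H:7]1[N:8](C)[CH2:3][C@@H:4](CC#N)[C@H:5]1C`, uses the alkene `C/[CH:5]=[CH:4]\CC#N` and the same dipole. The one change sits on C4, an atom that gains a bond: a trifluoromethoxy group, attached through oxygen, in one member and a cyanomethyl group, attached through a saturated carbon, in the other. C5 carries a methyl group in both.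

What should that change do to the barrier? The forecaster reasoned that the dipole was nucleophilic at C3. An alkene with a low empty orbital should then suit it best. The cyanomethyl group would act through its inductive pull alone, and that pull should lower the empty orbital. The oxygen on C4 was thought to donate its lone pairs into the double bond, which would raise the empty orbital and leave C4 less electrophilic. Lone pairs on oxygen and fluorine should also repel C3 on its approach. The forecaster expected the cyanomethyl member to have the lower barrier, and it guessed a size for the gap.

Before any number is weighed, its terms must be fixed: energies are given in electronic energy at ωB97M-V/def2-TZVP//B3LYP-D3(BJ)/def2-SVP in the gas phase and a barrier is counted from the separated molecules, unless something else is named. The members are compared by their endo transition states, and the exo ones are left out. The blind forecast that the cyanomethyl member would have the lower barrier holds: the barrier in electronic energy above the separated molecules at ωB97M-V/def2-TZVP//B3LYP-D3(BJ)/def2-SVP in the gas phase for the trifluoromethoxy member, 1.3 kcal/mol, is higher than that for the cyanomethyl member, -1.1 kcal/mol. As for the size of the gap, the blind forecast of 2.0 kcal/mol for the gap by which the cyanomethyl member would lie below the other, both barriers taken in electronic energy above the separated molecules at ωB97M-V/def2-TZVP//B3LYP-D3(BJ)/def2-SVP in the gas phase, came out 0.4 kcal/mol too small, which counts as a hit. As the effect of the one group on C4, the barrier in electronic energy above the separated molecules at ωB97M-V/def2-TZVP//B3LYP-D3(BJ)/def2-SVP in the gas phase of the cyanomethyl member lies 2.4 kcal/mol below that of the trifluoromethoxy member.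

What has to be known next is how each transition state is built. For the atoms involved, charges are IAO charges and bond orders are Wiberg bond orders in the IAO basis, at B3LYP-D3(BJ)/def2-SVP. The transition state is early in both members. The change stands on C4, and the bond that C4 gains is C3-C4. The other new bond is C7-C5. How far has each come in the two members? The two members are about the same in the share of its change in bond order that C7-C5 has made, the share of its change in bond order that C3-C4 has made, the charge on C7 and the charge on C3, all at the transition state. Within the cyanomethyl member, at the transition state of the cyanomethyl member, C3-C4 and C7-C5 are about equally far along.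

The two alkene carbons remain to be asked about. At the carbon that bears the change, the charge on C4 at the transition state of the cyanomethyl member, -0.17 e, is more negative than that at the transition state of the trifluoromethoxy member, 0.00 e. At its neighbour, the charge on C5 at the transition state of the trifluoromethoxy member, -0.18 e, is more negative than that at the transition state of the cyanomethyl member, -0.15 e.

Where does each step end? The trifluoromethoxy member comes to a reaction energy of -69.0 kcal/mol in electronic energy between the separate, relaxed molecules of the two sides at ωB97M-V/def2-TZVP//B3LYP-D3(BJ)/def2-SVP in the gas phase for the trifluoromethoxy member. The cyanomethyl member comes to a reaction energy of -70.0 kcal/mol in electronic energy between the separate, relaxed molecules of the two sides at ωB97M-V/def2-TZVP//B3LYP-D3(BJ)/def2-SVP in the gas phase for the cyanomethyl member.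

And does the barrier gap depend on the method behind the energies? The barrier in electronic energy above the separated molecules at B3LYP-D3(BJ)/def2-SVP in the gas phase for the cyanomethyl member, -4.1 kcal/mol, is lower than that for the trifluoromethoxy member, -1.6 kcal/mol.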